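The drawing is `c1ccc([N+:8](=[CH2:6])[O-:5])cc1.c1cc([C:4]#[CH:2])co1>>c1ccc([N:8]2[CH2:6][CH:2]=[C:4](c3ccoc3)[O:5]2)cc1`. The forecaster pictured a three-atom dipole closing across a triple bond.

The step drawn here, read from left to right, is a 1,3-dipolar cycloaddition of a nitrone to an alkyne.

Which atoms carry what? Partner A is `[CH2:6]=[N+:8]([O-:5])c1ccccc1`, which bears O5, C6 and N8, and partner B is `[CH:2]#[C:4]c1ccoc1`, which bears C2 and C4. In partner A, N8 sits between C6 and O5 and also carries the phenyl ring. C6 is a bare methylene end, O5 bears the formal negative charge and N8 bears the formal positive one. In partner B, C2 is the terminal alkyne carbon with its hydrogen, and C4 carries the furan ring. Two bonds form, C6-C2 and O5-C4, and a ring of five atoms closes, made of N8, C6, C2, C4 and O5. C6-N8 drops to a single bond, and C2-C4 drops to a double bond.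

Which end of the dipole should go where? The forecaster mistook C6, with no substituent, for the most nucleophilic end of the dipole, which in a nitrone is the oxygen. It reasoned that O5 would be the more electronegative end. It thought that the furan ring on C4 could spread developing positive character, and that C6 would therefore attack the terminal C2. The forecaster concluded that C6-C2 should run ahead of O5-C4. It expected O5-C4 to close later and to be the longer partial bond at the transition state.

How high should the climb be? The forecaster reasoned that conjugation with the phenyl ring would lower the dipole's reactivity a little. It thought that the furan ring would make the alkyne modestly electron-rich, and that the polarity mismatch would be mild. It judged that the free-energy barrier from the complex of the two partners would be in no way unusually low.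

What should the transition state look like? The forecaster pictured both forming bonds roughly midway to completion. It assumed that the alkyne would be only partly bent. It concluded that the transition state would be central.

Now the calculation, beginning with the energy of the climb. What follows is free energy (harmonic, 1 M) at ωB97X-D/def2-TZVP on geometries from B3LYP-D3(BJ)/def2-SVP in the gas phase, with each barrier counted from the complex of the two partners, wherever nothing else is named. The distortion of each partner and the contact between them come up for inspection now. The 8.3 kcal/mol of electronic energy to distort partner A, the 7.4 kcal/mol of electronic energy to distort partner B and the electronic interaction energy of -10.6 kcal/mol between them add up to the barrier of 5.1 kcal/mol in electronic energy above the separated molecules at B3LYP-D3(BJ)/def2-SVP in the gas phase. The electronic distortion energy of partner A at B3LYP-D3(BJ)/def2-SVP in the gas phase, 8.3 kcal/mol, and that of partner B, 7.4 kcal/mol, are about the same. One barrier remains. The calculation arrives at a barrier that comes to 18.5 kcal/mol in free energy (harmonic, 1 M) above the complex of the two partners at ωB97X-D/def2-TZVP//B3LYP-D3(BJ)/def2-SVP in the gas phase. The blind forecast of 22.0 kcal/mol for the barrier in free energy (harmonic, 1 M) above the complex of the two partners at ωB97X-D/def2-TZVP//B3LYP-D3(BJ)/def2-SVP in the gas phase came out 3.5 kcal/mol too high.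

Next come the two forming bonds, taken one at a time. The optimised structure of the saddle point has C6-C2 measuring 2.15 Å at the transition state. The forecast of 2.22 Å for C6-C2 came out 0.07 Å too long, which counts as a hit. On the oxygen side of the ring, the structure shows O5-C4 measuring 2.38 Å. The forecast of 2.38 Å for O5-C4 came out exactly right, which counts as a hit.

Where does the path end? The product has C6-C2 measuring 1.50 Å at the product end of the path and O5-C4 measuring 1.37 Å. The step closes with a -40.6 kcal/mol reaction energy in free energy (harmonic, 1 M) between the minima at the two ends of the path at ωB97X-D/def2-TZVP//B3LYP-D3(BJ)/def2-SVP in the gas phase.

One question remains, the look of the transition state. The bond orders are of Wiberg's kind, in the IAO basis and the charges are IAO charges, at B3LYP-D3(BJ)/def2-SVP. The two new bonds carry a C6-C2 bond order of 0.35 at the transition state and an O5-C4 bond order of 0.19. The bonds already present in the partners show a C6-N8 bond order of 1.36, a C2-C4 bond order of 2.49 and an N8-O5 bond order of 1.25. C6-C2 stands at 34% of its change in bond order, and O5-C4 stands at 18% of its change in bond order. The two forming bonds have made 26% of their change in bond order on average, alongside a synchronicity of 0.69 at the transition state. The path has a single stage. The blind forecast that the transition state would be central does not hold: the transition state is early.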